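`C1C[N+:3]([O-:6])=[CH:8]C1.C[CH:4]=[S:9]`

Start with the bonds that have to be made and broken among C8, S9, O6, C4 and N3, and read them from the drawing: `C1C[N+:3]([O-:6])=[CH:8]C1.C[CH:4]=[S:9]>>C[C@@H:4]1[O:6][N:3]2CCC[C@H:8]2[S:9]1`. As drawn, from left to right, this step is a 1,3-dipolar cycloaddition of a nitrone to a thiocarbonyl group. Two bonds form, C8-S9 and O6-C4. Does any bond break outright? None does: C8-N3 drops to a single bond, and S9-C4 drops to a single bond. What stands on the left? The nitrone `[O-:6][N+:3]1=[CH:8]CCC1` is a five-membered ring in which N3 bears a formal positive charge and O6, bonded to it, a formal negative one; C8 carries one hydrogen. Its partner `C[CH:4]=[S:9]` has a methyl group and one hydrogen on C4. And on the right? The product `C[C@@H:4]1[O:6][N:3]2CCC[C@H:8]2[S:9]1` has no formal charges. It holds two five-membered rings sharing N3 and C8: the ring of the nitrone and a new one of C4, O6, N3, C8 and S9. C4 and C8 are stereocentres, each with one hydrogen. Electronic energies in the gas phase are used throughout; reaction energies are differences between the separate, relaxed molecules of the two sides; both levels are run on one set of geometries, from B3LYP-D3(BJ)/def2-SVP. From B3LYP/def2-SVP to B3LYP-D3(BJ)/def2-SVP this step's reaction energy goes from -20.8 kcal/mol to -28.3 kcal/mol; that is a shift of -7.5 kcal/mol. In this class, with 40 steps counted, the shift has a median of -7.9 kcal/mol, eight of ten from -9.8 kcal/mol to -6.5 kcal/mol; this step is among those counted and lies inside that span. Given a further step of the class, the class's rule gives its reaction energy at B3LYP-D3(BJ)/def2-SVP as the one at B3LYP/def2-SVP less 7.9 kcal/mol, with a margin of 1.9 kcal/mol, that span's farthest reach from its median; the margin is on the shift between the two levels alone, not on how accurate either level is. This step by the rule: -20.8 kcal/mol less 7.9 kcal/mol comes to -28.7 kcal/mol; the calculation at B3LYP-D3(BJ)/def2-SVP has -28.3 kcal/mol, a gap of 0.4 kcal/mol, inside the margin.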